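Student: What does this step do to its atoms, and how far does its barrier depend on the kind of calculation?

Tutor: Let us start with the drawing, `CC(C)=[C:1](N)[CH2:8][C-:9]=[NH2+:5]>>CC(C)=[C:1](N)[C:9]([NH2:5])=[CH2:8]`. C1 carries an amino group and a double bond to a carbon bearing two methyl groups. Its remaining neighbour is C8, a methylene carbon that links it to C9. C9 has only two neighbours, C8 and N5, and bears a formal negative charge; N5 is doubly bonded to C9, carries two hydrogens and bears a formal positive charge. The bonds that change in this step: a carbon-carbon bond forms, a carbon-carbon bond breaks, a carbon-carbon single bond becomes a double bond and a carbon-nitrogen double bond becomes a single bond; the members of its class, steps that start from one molecule, drawn from a public data set and recomputed here, share this pattern. Membership goes by the changing bonds and by which of them share an atom, not by what else the molecule bears; the largest member has 10 non-hydrogen atoms.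

The reactant is one open-chain molecule of eight non-hydrogen atoms, neutral overall, with its two formal charges on the neighbours C9 and N5. C1-C8 breaks and C1-C9 forms, and C1 shifts from C8 to C9, taking its amino group and its alkene with it. C9-C8 rises to a double bond, and C9-N5 drops to a single bond. At the saddle point C1, C8 and C9 form a three-membered ring, and N5 lies outside it. New in the product, `[CH2:8]=[C:9]([NH2:5])[C:1](N)=C(C)C`, is a diene whose two double bonds are joined through C1-C9: C9 now bears C1, an amino group and a double bond to the terminal methylene carbon C8, and both formal charges are gone.

Both barriers are electronic energies in the gas phase, counted from the minimum at the reactant end of the path, on geometries from B3LYP-D3(BJ)/def2-SVP. +2.2 kcal/mol: by so much this step's barrier moves from M06-2X/def2-TZVP, 33.6 kcal/mol, to ωB97M-V/def2-TZVP, 35.8 kcal/mol. In its class, 137 steps computed alike, the same change comes to +2.1 kcal/mol in the median and to between +1.2 kcal/mol and +2.8 kcal/mol in eight of ten: this step lies inside that span. The barrier at ωB97M-V/def2-TZVP of a next step computed alike is estimated by its barrier at M06-2X/def2-TZVP with the class's median added, give or take 0.9 kcal/mol: of the steps counted, eight of ten or more bear that out. This step's own two misses: 2.2 kcal/mol with nothing added, 0.1 kcal/mol with the median added (35.7 kcal/mol against 35.8 kcal/mol); the second is within the allowance. This step is one of the 137 steps counted.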